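I begin with the groups. The step as drawn is `[CH2:3]=[CH:6][CH:2]=[CH2:8].CC(C)C(=O)[CH:9]=[CH2:4]>>CC(C)C(=O)[C@H:9]1[CH2:8][CH:2]=[CH:6][CH2:3][CH2:4]1`. On one side stand four carbons in a row, C3, C6, C2 and C8, and they carry only hydrogens. On the other side, C4 is a plain methylene end. Its neighbour C9 carries the carbonyl group, and an isopropyl group sits on the carbonyl carbon.

Now the bonds. C3-C4 forms and C8-C9 forms. C3-C6, C2-C8 and C4-C9 each drop to a single bond. C6-C2 rises to a double bond. C9, C8, C2, C6, C3 and C4 make a six-membered ring in the product, and the carbonyl group stays on C9. The step drawn here, read from left to right, is a Diels-Alder reaction.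

The saddle point and the minima on both sides were optimised at B3LYP-D3(BJ)/def2-SVP. Every other level is a single point on those geometries. At the saddle point the reacting atoms form a ring of six atoms, and the structure is exo, with the carbonyl group s-cis to the reacting C4-C9 double bond. How high is the barrier at the geometry's own level? What does each other level give? How far does each one stand from the geometry's own value?

The level is B3LYP-D3(BJ)/def2-SVP in the gas phase, the energies are given in electronic energy and a barrier is counted from the separated molecules, unless something else is named. I start there: the step has a 9.4 kcal/mol barrier in electronic energy above the separated molecules at B3LYP-D3(BJ)/def2-SVP in the gas phase. I take the other basis set next. This single point gives an 8.7 kcal/mol barrier in electronic energy above the separated molecules at B3LYP-D3(BJ)/6-31G(d)//B3LYP-D3(BJ)/def2-SVP in the gas phase. Now the two levels whose names carry no dispersion term. One shows an 18.5 kcal/mol barrier in electronic energy above the separated molecules at B3LYP/def2-SVP//B3LYP-D3(BJ)/def2-SVP in the gas phase. The other shows a 17.8 kcal/mol barrier in electronic energy above the separated molecules at B3LYP/6-31G(d)//B3LYP-D3(BJ)/def2-SVP in the gas phase. Two more names remain. The saddle point carries an 11.7 kcal/mol barrier in electronic energy above the separated molecules at M06-2X/6-31G(d)//B3LYP-D3(BJ)/def2-SVP in the gas phase. The last single point gives a 7.5 kcal/mol barrier in electronic energy above the separated molecules at PBE0-D3(BJ)/def2-SVP//B3LYP-D3(BJ)/def2-SVP in the gas phase.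

What about the two ends of the path? I keep the same order. I begin with a reaction energy that comes to -45.7 kcal/mol in electronic energy between the separate, relaxed molecules of the two sides at B3LYP-D3(BJ)/def2-SVP in the gas phase. Next stands a reaction energy that comes to -45.8 kcal/mol in electronic energy between the separate, relaxed molecules of the two sides at B3LYP-D3(BJ)/6-31G(d)//B3LYP-D3(BJ)/def2-SVP in the gas phase. The pair without the dispersion term in its names comes next. One has a reaction energy that comes to -38.3 kcal/mol in electronic energy between the separate, relaxed molecules of the two sides at B3LYP/def2-SVP//B3LYP-D3(BJ)/def2-SVP in the gas phase. The other has a reaction energy that comes to -38.4 kcal/mol in electronic energy between the separate, relaxed molecules of the two sides at B3LYP/6-31G(d)//B3LYP-D3(BJ)/def2-SVP in the gas phase. Then I note a reaction energy that comes to -51.2 kcal/mol in electronic energy between the separate, relaxed molecules of the two sides at M06-2X/6-31G(d)//B3LYP-D3(BJ)/def2-SVP in the gas phase. The list closes with a reaction energy that comes to -56.2 kcal/mol in electronic energy between the separate, relaxed molecules of the two sides at PBE0-D3(BJ)/def2-SVP//B3LYP-D3(BJ)/def2-SVP in the gas phase.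

Now I measure each barrier against the geometry's own level, in the same order. Going from B3LYP-D3(BJ)/def2-SVP to B3LYP-D3(BJ)/6-31G(d)//B3LYP-D3(BJ)/def2-SVP, in electronic energy in the gas phase, moves the barrier, counted from the separated molecules, by 0.7 kcal/mol: the two values count as about the same. I turn to the next pair. Going from B3LYP-D3(BJ)/def2-SVP to B3LYP/def2-SVP//B3LYP-D3(BJ)/def2-SVP, in electronic energy in the gas phase, raises the barrier, counted from the separated molecules, by 9.1 kcal/mol. Likewise, going from B3LYP-D3(BJ)/def2-SVP to B3LYP/6-31G(d)//B3LYP-D3(BJ)/def2-SVP, in electronic energy in the gas phase, raises the barrier, counted from the separated molecules, by 8.4 kcal/mol. Two shifts remain. Going from B3LYP-D3(BJ)/def2-SVP to M06-2X/6-31G(d)//B3LYP-D3(BJ)/def2-SVP, in electronic energy in the gas phase, raises the barrier, counted from the separated molecules, by 2.3 kcal/mol. Finally, going from B3LYP-D3(BJ)/def2-SVP to PBE0-D3(BJ)/def2-SVP//B3LYP-D3(BJ)/def2-SVP, in electronic energy in the gas phase, lowers the barrier, counted from the separated molecules, by 1.9 kcal/mol.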